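Which bonds change in the step `C[C:4]1(C)O[C:6](N)=[N:5][C:8]1=O>>C[C:4]1(C)O[C:6]1(N)[N:5]=[C:8]=O`, between which atoms, and how high is its barrier? At the saddle point the bonds change in a ring of four atoms: C4, C6, N5 and C8. A carbon-carbon bond forms, a carbon-carbon bond breaks, a carbon-nitrogen single bond becomes a double bond and a carbon-nitrogen double bond becomes a single bond: this step and the other members of its class, steps that start from one molecule, taken from two public data sets and computed anew, share this pattern of bonds. The sorting looks at the changing bonds and at which of them share an atom, at nothing beyond in the molecule; the members hold up to 10 non-hydrogen atoms.

The reactant is a five-membered ring made up of C4, the ring oxygen, C6, N5 and C8. C4 is a quaternary carbon: it carries two methyl groups and is bonded to the ring oxygen and to C8. C6 stands between the ring oxygen and N5 and carries an amino group. C8 carries a doubly bonded oxygen outside the ring, and its single bonds go to N5 and C4. N5 bears no hydrogen. The reactant and the product hold the same atoms, and one molecule rearranges with no partner. C4 and C6 are both bonded to the ring oxygen, and C4-C6 forms between them. C4-C8 breaks. C8-N5 rises to a double bond, and C6-N5 drops to a single bond. The product holds a new three-membered ring of C4, C6 and the ring oxygen. On that ring C6 now bears the amino group and N5, and N5, C8 and the oxygen on C8 make up an isocyanate group.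

B3LYP-D3(BJ)/def2-SVP for energies, geometries and harmonic frequencies alike, an ideal gas at 298.15 K and 1 atm; in this class one molecule passes through the saddle point, and barriers count from the minimum at the reactant end of the path. A Gibbs free energy of activation adds to the electronic barrier the changes in zero-point energy, thermal enthalpy and, times minus the temperature, entropy. This step's barrier is 77.3 kcal/mol in electronic energy and 74.4 kcal/mol in free energy: a correction of -2.9 kcal/mol. By itself the entropy term is -0.3 kcal/mol: on one molecule's way to the saddle point, translation and nearly all rotation stay as they were. -2.2 kcal/mol is the median correction over 139 of the class's steps, and -4.0 kcal/mol to -0.6 kcal/mol holds four in five of them; the step told here lies inside that range. The rule to carry over: electronic barrier less 2.2 kcal/mol gives the barrier in free energy, within 1.8 kcal/mol for at least four in five counted steps. Checked on this step itself: 75.1 kcal/mol from the rule, 74.4 kcal/mol from the calculation, a distance of 0.7 kcal/mol, inside the margin.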